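How high is the barrier here? Before any number, turn to the drawing. Here is `Cc1nc(C)c(-c2csc(Nc3c[cH:1][c:3]([C:6](=[O:5])[N:7]4[C@@H:2](C)CCC[C@@H:4]4C)cn3)n2)s1`, compound P, and here is `O=[N+]([O-])c1cc(C(F)(F)F)cc2nc(C([NH:14][C@@H:11](C[OH:10])[C:8](=[O:15])[N:16]3[CH2:12]CC[CH2:13]3)=[O:9])sc12`, compound Q. Both geometries and energies were taken from the neural network potential OrbMol v2. What moves in them? In each the step is a turn about the carbon-nitrogen bond of a tertiary amide. Look at the moving part and you find the same outline twice: a carbonyl carbon bonded to a nitrogen that belongs to a saturated ring, with that nitrogen carrying a ring carbon on each flank. Now look for what differs there. In compound P the ring is a piperidine, C2 and C4 each bear a methyl group and each is a drawn stereocentre, and C6 is bonded to C3, a carbon of a pyridine ring. In compound Q the ring is a pyrrolidine, C12 and C13 are bare methylene carbons, and C8 is bonded to C11, a saturated stereocentre that bears a hydroxymethyl group and an amide nitrogen. That nitrogen holds H14, the hydroxyl holds H10, and O9 sits on the carbonyl of the amide that leads out to the ring system. The molecules differ in more than the groups next to the axis. Out at the far end, compound P carries an amino link to a pair of joined thiazole rings, while compound Q carries a benzothiazole with nitro and trifluoromethyl groups on its benzene ring.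

Where do you count from? Barriers count from the starting minimum, as gas-phase electronic energy. The calculation places a saddle point 7.7 kcal/mol above the start for compound P, and it places a saddle point 16.4 kcal/mol above the start for compound Q. Each barrier comes from one starting conformer only. Hold on to that as you read the geometry, and add a further remark. One transition state was located per molecule, and others may exist.

Follow compound P first. The end of compound P lies 1.4 kcal/mol above the start, which leaves a barrier of 6.3 kcal/mol for the way back of compound P. Which atom guards the oxygen? The side of O5 of compound P is held by C4 in the starting form and by C2 in the final form. How far does the carbonyl turn against the ring? The torsion angle O5-C6-N7-C4 of compound P goes from about 10° in the starting form to 74° at the top of the barrier and to about 145° in the final form. At the top of the barrier the torsion angle O5-C6-N7-C2 of compound P comes to -59°; it is about -130° in the starting form and about -15° in the final form. At the top of the barrier C4 and C2 of compound P straddle the carbonyl plane and lean toward O5. What does the axis do? In the starting form C6-N7 of compound P is 1.39 Å, at the top of the barrier 1.43 Å, in the final form 1.37 Å. And the nitrogen? At the top of the barrier the sum of the three bond angles at N7 of compound P comes to about 340°; it is 347° in the starting form and 357° in the final form. Does the neighbouring ring stay put? A turn about C3-C6 of compound P comes with the motion, and at the top of the barrier the departure from flat about C3-C6 of compound P comes to about 5°; it is about 30° in the starting form and about 45° in the final form. C6-C3 of compound P is 1.50 Å in the starting form, 1.48 Å at the top of the barrier and 1.49 Å in the final form.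

Now compound Q. Counted from the start, the final form of compound Q is 3.8 kcal/mol higher. Who stands beside the oxygen this time? The side of O15 of compound Q is held by C13 in the starting form and by C12 in the final form. What of the bond that turns? At the top of the barrier C8-N16 of compound Q comes to 1.44 Å; it is 1.35 Å in the starting form and 1.35 Å in the final form. Now recall H14 and H10, the hydrogens you found on the side chain. Where do they go? H14···N16 of compound Q reads 2.2 Å at the top of the barrier, against 3.4 Å in the starting form and 2.6 Å in the final form. The contact H10···O9 of compound Q moves from 3.1 Å through 2.1 Å at the top of the barrier to 2.1 Å. Does the side chain stay still? C11-C8 of compound Q turns as well on the way.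

What stands behind these energies? OrbMol v2 was built to copy ωB97M-V with def2-TZVPD. Which climb is the steeper? Compound Q has the higher barrier, 8.7 kcal/mol above that of compound P.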